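The methyl member is drawn as `O=C1CC[N+:5](=[CH2:9])[N-:8]1.C[CH:4]=[CH2:2]>>C[C@@H:4]1[N:8]2C(=O)CC[N:5]2[CH2:9][CH2:2]1`, and the cyclopropyl member as `O=C1CC[N+:5](=[CH2:9])[N-:8]1.C1CC1[CH:4]=[CH2:2]>>O=C1CC[N:5]2[CH2:9][CH2:2][C@H:4](C3CC3)[N:8]12`. The pair shown is made of two reactions of a single class: each time, from left to right as drawn, a 1,3-dipolar cycloaddition of an azomethine imine to an alkene.

Both members start from the same azomethine imine, a five-membered ring built from a carbonyl group, two methylene groups and two adjacent nitrogen atoms. Its positively charged N5 carries the exocyclic carbon C9 through a double bond, and its negatively charged N8 is joined to the carbonyl carbon. Beside it on the left-hand side stands a terminal alkene, with C2 as the methylene end and C4 as the carbon that bears a substituent.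

The right-hand side of each reaction is a neutral bicyclic molecule of two fused five-membered rings, which share a nitrogen-nitrogen bond. Two bonds form, C9-C2 and N8-C4. C9-N5 drops to a single bond, and C2-C4 drops to a single bond. No pair of atoms bonded on the left-hand side stands unbonded on the right-hand side, and the formal charges on N5 and N8 are gone.

The one group that is changed is the substituent on C4, methyl in the methyl member and cyclopropyl in the cyclopropyl member. On each side it sits directly on an atom whose bonds change: on the left-hand side on the alkene carbon C4, on the right-hand side on the ring carbon C4, which is bonded to N8 and C2.

For both members the reaction energy is taken between the separate, relaxed molecules of the two sides, right-hand side less left-hand side; the four numbers rest on the structures optimised in the gas phase; the level B3LYP-D3(BJ)/def2-SVP and electronic energy are common to the four reaction energies; lower means further towards the negative; at 1.0 kcal/mol or less apart, two reaction energies are too close to call.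

The reaction energies in the gas phase are -44.6 kcal/mol (the methyl member) and -44.1 kcal/mol (the cyclopropyl member), 0.5 kcal/mol from each other: no lower member is named.

In a conductor-like polarizable continuum model of acetonitrile, -38.0 kcal/mol is computed as the reaction energy of the methyl member, -36.9 kcal/mol as that of the cyclopropyl member; the two differ by 1.1 kcal/mol, with the methyl member the lower.

Subtracting the methyl member's reaction energy from the cyclopropyl member's gives the energy of a formal exchange: the cyclopropyl member's reaction forwards, the methyl member's backwards.

The step from the gas phase to the conductor-like model of acetonitrile changes the reaction energy of the methyl member by +6.6 kcal/mol and that of the cyclopropyl member by +7.2 kcal/mol; the difference was +0.5 kcal/mol and becomes +1.1 kcal/mol: a change of 0.6 kcal/mol.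

Within the class (288 counted pairs from 303 reactions), this change of medium shifts a reaction energy by 5.5 kcal/mol and the difference within a pair by 0.8 kcal/mol, median sizes; in eight pairs out of ten the difference changes by at most 1.6 kcal/mol; for the 200 pairs that can be ranked in the gas phase, the ranking in the conductor-like model of acetonitrile is the same in 165, reversed in 3 and too close to call in 32; the pairs counted for the class include this pair.

If a further pair from the class is to be judged, estimate the difference in the conductor-like model of acetonitrile by the one in the gas phase; eight times out of ten the two lie within 1.6 kcal/mol; the ranking is kept in 165 of 200 ranked pairs; a difference changes by 0.8 kcal/mol in the median, a reaction energy on its own shifts by 5.5 kcal/mol: at least twice as much; the accuracy of the continuum model is not what these counts test.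

This pair: a change of 0.6 kcal/mol in the difference, within the 1.6 kcal/mol that covers eight pairs in ten; no ranking can be given in the gas phase; in the conductor-like model of acetonitrile the methyl member is the lower.

How often such an estimate holds was counted on some computed cases of the class; for further cases it may hold less often.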